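In `C[C@:3]1(C2CCC2)[CH2:2][N:6]1[N:9]=O>>C[C:3](C1CCC1)=[CH2:2].O=[N+:9]=[N-:6]`, two bonds have to break, C3-N6 and C2-N6, and, as drawn, C3-C2 rises to a double bond and N6-N9 rises to a double bond. The step drawn here, read from left to right, is a cheletropic loss of nitrous oxide from an N-nitrosoaziridine.

Take nothing on trust: read the reactant atom by atom, `C[C@:3]1(C2CCC2)[CH2:2][N:6]1[N:9]=O`. C3, C2 and N6 make up a three-membered ring. C3 carries a methyl group and a cyclobutyl ring, and C2 is a plain methylene. N6 carries N9, and N9 carries the oxygen. On the right-hand side, C3 and C2 stand in `[CH2:2]=[C:3](C)C1CCC1`, with the methyl group and the cyclobutyl ring still on C3. N6, N9 and the oxygen leave as `[N-:6]=[N+:9]=O`, a chain with N9 at its centre.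

The drawing names the atoms that part company; the path between the two sides stays open, and a sceptic wants it from the calculation alone. The terms come next. Energies are given in electronic energy at B3LYP-D3(BJ)/def2-SVP in the gas phase, unless something else is named, and a barrier is counted from the minimum at the reactant end of the path. Bond orders are Wiberg bond orders in the IAO basis.

Start at N6, the atom that both breaking bonds share. How do C3-N6 and C2-N6 stand on the climb? At 24% of the stretch of the path in which the bonds change the electronic energy at B3LYP-D3(BJ)/def2-SVP in the gas phase is 14.6 kcal/mol above the minimum at the reactant end of the path, with C3-N6 at 1.61 Å (bond order 0.77), C2-N6 at 1.48 Å (0.91).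

Where on that stretch does the saddle point stand? The transition state lies at 51% of the stretch of the path in which the bonds change. How high is it? The calculation gives a barrier in electronic energy above the minimum at the reactant end of the path at B3LYP-D3(BJ)/def2-SVP in the gas phase that comes to 21.2 kcal/mol. Set beside it, the climb comes out as a barrier in electronic energy above the minimum at the reactant end of the path at ωB97M-V/def2-TZVP//B3LYP-D3(BJ)/def2-SVP in the gas phase that comes to 24.4 kcal/mol. How far have the bond changes come at that saddle point? Judged by how far the bond changes have come at the transition state, 37% on average (under 40% early, over 60% late), the transition state is early; the per cent of the stretch says where it lies on the way, which is another measure.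

Do C3-N6 and C2-N6 part from N6 at the same moment, or one after the other? Along the path C2-N6 lags behind C3-N6. Where does each of the two reach the midpoint of its change? C3-N6 reaches half of its change at 46% of the stretch of the path in which the bonds change, and C2-N6 reaches half of its change at 72% of that stretch. The path has a single stage.

What is left of the links from N6 to C3 and to C2 beyond the saddle point? At 99% of the stretch of the path in which the bonds change the electronic energy at B3LYP-D3(BJ)/def2-SVP in the gas phase is 4.0 kcal/mol below the minimum at the reactant end of the path, with C3-N6 at 2.63 Å (bond order 0.02), C2-N6 at 2.28 Å (0.08). Mind that the point at 99% of that stretch is not the path's end: its energy stands 20.9 kcal/mol above the minimum at the product end of the path. The step as a whole carries a reaction energy in electronic energy between the minima at the two ends of the path at B3LYP-D3(BJ)/def2-SVP in the gas phase that comes to -24.9 kcal/mol.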